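Which bonds change when the open-chain ether below closes up, how high is the barrier, and where on the path does the transition state lie?

The step is drawn as `C/[CH:2]=[CH:1]/[CH:4]=[CH:9]/COC/[CH:7]=[CH:5]/C>>C[C@@H:2]1[CH:1]=[CH:4][C@@H:9]2COC[C@@H:7]2[C@H:5]1C`. At one end of the conjugated chain C2, C1, C4, C9 stands C2, which carries a methyl group; at the other end stands C9, which carries a methylene group. The double bond between C5 and C7 has a methyl group on C5 and a methylene group on C7. An ether oxygen links these two methylene groups, so three atoms tie the conjugated chain to the second double bond.

Two bonds form, C2-C5 and C9-C7. C1-C4 rises to a double bond. C2-C1 drops to a single bond, as do C4-C9 and C5-C7. The drawn product holds a five-membered ring with the oxygen in it, fused to a six-membered ring that keeps one double bond.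

The step drawn here, read from left to right, is an intramolecular Diels-Alder reaction.

The forecaster reasoned that no group on either unit would activate the reaction, so the barrier should be set largely by the loss of conjugation in the chain and by bringing the two ends together. The forecaster expected C9-C7 to change before C2-C5. It reasoned that the short tether would hold C9 and C7 close. It thought that the two methyl-bearing carbons C2 and C5 would have to swing farther. It concluded that the bonds would change in one stage, and that the transition state would sit near the middle of the path.

Now to the calculation: here the level is B3LYP-D3(BJ)/def2-SVP in the gas phase, energies are told in electronic energy and a barrier is measured from the minimum at the reactant end of the path, save where something else is named. For the bonds, by bond order is meant the Wiberg bond order in the IAO basis, by charge the IAO charge.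

The two bonds to watch are C2-C5 and C9-C7. 3% of the way along the stretch of the path in which the bonds change, the electronic energy at B3LYP-D3(BJ)/def2-SVP in the gas phase lies 11.0 kcal/mol above the minimum at the reactant end of the path; C2-C5 measures 2.78 Å (bond order 0.06), C9-C7 measures 2.62 Å (0.06).

Where does the transition state lie? The transition state comes at 46% of the stretch of the path in which the bonds change. The blind forecast that the transition state would be central does not hold: judged by how far the bond changes have come at the transition state, 36% on average (under 40% early, over 60% late), the transition state is early; the per cent of the stretch says where it lies on the way, which is another measure.

How high is that point? The calculation gives a barrier of 26.4 kcal/mol in electronic energy above the minimum at the reactant end of the path at ωB97M-V/def2-TZVP//B3LYP-D3(BJ)/def2-SVP in the gas phase. Beside it stands a barrier of 21.7 kcal/mol in electronic energy above the minimum at the reactant end of the path at B3LYP-D3(BJ)/def2-SVP in the gas phase. The blind forecast of 27.0 kcal/mol for the barrier in electronic energy above the minimum at the reactant end of the path at B3LYP-D3(BJ)/def2-SVP in the gas phase lies 5.3 kcal/mol over the calculated value.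

Do C9-C7 and C2-C5 change together or one after the other? C9-C7 reaches half of its change at 53% of the stretch of the path in which the bonds change, and C2-C5 reaches half of its change at 55% of that stretch. The blind forecast that C9-C7 would change before C2-C5 along the path stays open: the calculation does not settle it. As to the form of the path, the forecast that the path would run in one stage holds: along the path the bonds change in one stage.

At the next point the atoms to look at are again C2, C5, C9 and C7. 73% of the way along the stretch of the path in which the bonds change, the electronic energy at B3LYP-D3(BJ)/def2-SVP in the gas phase lies 7.4 kcal/mol above the minimum at the reactant end of the path; C2-C5 measures 2.03 Å (bond order 0.74), C9-C7 measures 1.88 Å (0.78). The path goes on beyond the point at 73% of that stretch: the energy there is still 42.6 kcal/mol above the minimum at the product end of the path. The step has a reaction energy of -35.2 kcal/mol in electronic energy between the minima at the two ends of the path at B3LYP-D3(BJ)/def2-SVP in the gas phase.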